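`CC(=O)[CH:3]=[N+:9]=[N-:2].COC[C:5](C)=[CH2:8]`

Two bonds have to be made in this reaction, C3-C8 and N2-C5, and each joins an end of one molecule to an end of the other. In the same step C3-N9 drops to a single bond and C8-C5 drops to a single bond. No bond is drawn as breaking outright: every pair of atoms joined in the reactants stays joined in the product.

One partner is the diazo ketone `CC(=O)[CH:3]=[N+:9]=[N-:2]`. Its chain of three atoms runs from C3 through the central N9, which carries the formal positive charge, to the terminal N2, which carries the formal negative charge. C3 bears one hydrogen and an acetyl group, whose carbonyl carbon is bonded directly to it.

The other partner is the alkene `COC[C:5](C)=[CH2:8]`, a methyl ether. Its terminal methylene carbon, C8, bears two hydrogens. C5, at the other end of the double bond, bears no hydrogen; its two substituents are a methyl group and a methoxymethyl group, so the ether oxygen stands two bonds away from C5.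

The product `COC[C@:5]1(C)[CH2:8][C@H:3](C(C)=O)[N:9]=[N:2]1` is a five-membered ring of three carbons and two adjacent nitrogens. Round the ring the atoms stand in the order N2, N9, C3, C8, C5, with a double bond drawn between the two nitrogens. C5 is now a quaternary ring carbon next to N2, and it still carries the methyl and methoxymethyl groups. C3 stands next to N9 and keeps its hydrogen and its acetyl group. C8 is the ring methylene between these two carbons. C3 and C5 are both drawn as stereocentres. The carbonyl group and the ether group come through unchanged as drawn, each as a substituent outside the ring.

As drawn, this reaction is a 1,3-dipolar cycloaddition of a diazo compound to an alkene; a card of that class is counted over 55 such reactions that we have computed ourselves, each with a path that joins its two ends; all of them are computed here along the path that bonds the substituted carbon of the alkene to the nitrogen end of the dipole, pair a diazo compound with a 1,1-disubstituted alkene, and vary in the group on the diazo carbon and in the second group on the carbon that bears a methyl group. A barrier counts from the separated molecules; all energies are electronic, at ωB97M-V/def2-TZVP//B3LYP-D3(BJ)/def2-SVP in the gas phase. On the card the middle eight tenths of the barriers run from 11.4 kcal/mol to 22.4 kcal/mol, around a median of 16.9 kcal/mol. With each member left out in turn, the median of the others misses its barrier by 3.8 kcal/mol on the mean and comes within two kcal/mol for 31% of them. This reaction's own estimate, made without it, is 16.8 kcal/mol. The calculation gives a barrier of 16.9 kcal/mol. Among the card's barriers this one lies inside the span that holds eight of ten. The estimate is 0.1 kcal/mol too low; this miss is smaller than the card's mean error, 3.8 kcal/mol. At the saddle point, C3-C8 measures 2.11 Å to 2.24 Å in eight of ten of the card's reactions, 2.19 Å by the card's estimate and 2.23 Å in the calculation; N2-C5 measures 2.21 Å to 2.47 Å in eight of ten of the card's reactions, 2.33 Å by the card's estimate and 2.22 Å in the calculation. By how far its bonds have changed, this is an early transition state.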